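The reaction as drawn, `Fc1ccc([C:4]#[N+:5][CH2-:1])cc1.Fc1ccc([C:8]#[CH:7])cc1>>Fc1ccc([C:4]2=[N:5][CH2:1][C:8](c3ccc(F)cc3)=[CH:7]2)cc1`, brings together two molecules that each carry a fluorophenyl ring. One ring sits on C4, which is triple-bonded to the positively charged N5. N5 in turn carries C1, a methylene carbon with the formal negative charge. The other ring sits on C8, and its neighbour C7 is a terminal carbon bearing a hydrogen. The step drawn here, read from left to right, is a 1,3-dipolar cycloaddition of a nitrile ylide to an alkyne. The bonds C4-C7 and C1-C8 form, so a five-membered ring closes, and C1 stays a methylene carbon between N5 and C8.

The forecaster reasoned that a nitrile ylide would be among the most reactive dipoles. It reasoned that the two fluorophenyl rings should not greatly impede the approach. The forecaster expected the ring on C8 to have to twist aside as C1 approached. The forecaster reasoned that the step would trade two weak pi interactions for two new carbon-carbon bonds. It expected the charge-separated dipole to make the step strongly downhill.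

How high does the saddle point stand? The level is ωB97M-V/def2-TZVP//B3LYP-D3(BJ)/def2-SVP in the gas phase and the energies are given in electronic energy, unless something else is named; a barrier is counted from the separated molecules. From the two separate partners, the calculation arrives at a barrier of 8.7 kcal/mol in electronic energy above the separated molecules at ωB97M-V/def2-TZVP//B3LYP-D3(BJ)/def2-SVP in the gas phase. The blind forecast of 10.0 kcal/mol for the barrier in electronic energy above the separated molecules at ωB97M-V/def2-TZVP//B3LYP-D3(BJ)/def2-SVP in the gas phase came out 1.3 kcal/mol too high, which counts as a hit.

The separated molecules are one possible zero, and the complex of the two partners is another. That complex as the zero yields a barrier of 12.3 kcal/mol in electronic energy above the complex of the two partners at ωB97M-V/def2-TZVP//B3LYP-D3(BJ)/def2-SVP in the gas phase. The distance between the two zeros can be read at the level of the optimised geometries. Counted from the complex of the two partners the barrier in electronic energy at B3LYP-D3(BJ)/def2-SVP in the gas phase is 4.7 kcal/mol higher than counted from the separated molecules. The depth of the complex is no sharp number here: in a double-zeta basis close partners borrow each other's basis functions, and that lowers both the complex and the transition state by a few kcal/mol against the separated molecules.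

Next the geometries stay fixed while the level of theory changes. The barrier in electronic energy above the separated molecules in the gas phase, always with the saddle point and the minima on both sides as optimised at B3LYP-D3(BJ)/def2-SVP, comes to 5.2 kcal/mol at B3LYP-D3(BJ)/def2-SVP, 6.9 kcal/mol at B3LYP-D3(BJ)/def2-TZVP, 8.2 kcal/mol at M06-2X/6-311+G(d,p), 9.0 kcal/mol at M06-2X/def2-TZVP and 8.7 kcal/mol at ωB97M-V/def2-TZVP. With the functional kept, set against B3LYP-D3(BJ)/def2-SVP, B3LYP-D3(BJ)/def2-TZVP//B3LYP-D3(BJ)/def2-SVP raises the barrier, counted from the separated molecules, by 1.7 kcal/mol, both in electronic energy in the gas phase. A change of functional comes next, and set against B3LYP-D3(BJ)/def2-SVP, M06-2X/6-311+G(d,p)//B3LYP-D3(BJ)/def2-SVP raises the barrier, counted from the separated molecules, by 3.0 kcal/mol, both in electronic energy in the gas phase. In the last of these comparisons, set against B3LYP-D3(BJ)/def2-SVP, M06-2X/def2-TZVP//B3LYP-D3(BJ)/def2-SVP raises the barrier, counted from the separated molecules, by 3.8 kcal/mol, both in electronic energy in the gas phase.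

The continuum solvents come at the end of this survey. Going from the gas phase to a conductor-like polarizable continuum model of acetonitrile at B3LYP-D3(BJ)/def2-SVP, in electronic energy, raises the barrier, counted from the separated molecules, by 1.1 kcal/mol, and going from the gas phase to the SMD (solvation model based on density) continuum model of acetonitrile at B3LYP-D3(BJ)/def2-SVP, in electronic energy, raises the barrier, counted from the separated molecules, by 1.3 kcal/mol. Going from the gas phase to a conductor-like polarizable continuum model of toluene at B3LYP-D3(BJ)/def2-SVP, in electronic energy, moves the barrier, counted from the separated molecules, by 0.6 kcal/mol, which counts as about the same, while going from the gas phase to the SMD (solvation model based on density) continuum model of toluene at B3LYP-D3(BJ)/def2-SVP, in electronic energy, raises the barrier, counted from the separated molecules, by 1.2 kcal/mol.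

The step leads to the ring. The path ends with a -93.1 kcal/mol reaction energy in electronic energy between the minima at the two ends of the path at ωB97M-V/def2-TZVP//B3LYP-D3(BJ)/def2-SVP in the gas phase. The optimisation level records a -89.6 kcal/mol reaction energy in electronic energy between the minima at the two ends of the path at B3LYP-D3(BJ)/def2-SVP in the gas phase. The separate molecules show a -96.7 kcal/mol reaction energy in electronic energy between the separate, relaxed molecules of the two sides at ωB97M-V/def2-TZVP//B3LYP-D3(BJ)/def2-SVP in the gas phase. The blind forecast of -65.0 kcal/mol for the reaction energy in electronic energy between the separate, relaxed molecules of the two sides at ωB97M-V/def2-TZVP//B3LYP-D3(BJ)/def2-SVP in the gas phase came out 31.7 kcal/mol too high.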